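`[CH:3]#[N+:7][CH2-:1].CS[C:8](C)=[CH2:6]`

Bonds to make: C3-C8 forms and C1-C6 forms. Nothing on the list breaks outright. Let me place the atoms. The three-atom partner is `[CH:3]#[N+:7][CH2-:1]`: C3 at one end, N7 in the middle with the positive formal charge, C1 as the methylene end with the negative one. The alkene is `CS[C:8](C)=[CH2:6]`: C8 bears the methyl group and the methylthio group, C6 is the plain methylene end. C3 goes to C8, C1 goes to C6. So a ring closes, and the drawn product `CS[C@@:8]1(C)[CH:3]=[N:7][CH2:1][CH2:6]1` is a five-membered ring. In that drawing C8-C6 drops to a single bond, and C3-N7 drops from a triple to a double bond. C8 ends with four different neighbours and is a stereocentre in the product. That is the step. I commit to it.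

Now the energy. All stationary points were optimised at B3LYP-D3(BJ)/def2-SVP. Every other level here is a single point on those structures. A convention comes before any energy: what follows is electronic energy at B3LYP-D3(BJ)/def2-SVP in the gas phase wherever nothing else is named, with each barrier counted from the separated molecules.

My questions are these. How high is the barrier at the level of the geometries? What does the dispersion term do to it? By how much does the number differ at each of the other levels?

I take the dispersion term to begin with. Here at B3LYP-D3(BJ)/def2-SVP, in electronic energy, the D3(BJ) dispersion term lowers the barrier, counted from the separated molecules, by 6.7 kcal/mol.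

Next the shifts, one level at a time, in the order of the names. For the M06-2X pair I start with the small basis set: going from B3LYP-D3(BJ)/def2-SVP to M06-2X/6-31G(d)//B3LYP-D3(BJ)/def2-SVP, in electronic energy in the gas phase, moves the barrier, counted from the separated molecules, by 0.1 kcal/mol, which counts as about the same. Then the same name with the triple-zeta basis set: going from B3LYP-D3(BJ)/def2-SVP to M06-2X/def2-TZVP//B3LYP-D3(BJ)/def2-SVP, in electronic energy in the gas phase, raises the barrier, counted from the separated molecules, by 3.3 kcal/mol. Now the two range-separated levels. In the calculation, going from B3LYP-D3(BJ)/def2-SVP to ωB97M-V/def2-TZVP//B3LYP-D3(BJ)/def2-SVP, in electronic energy in the gas phase, raises the barrier, counted from the separated molecules, by 2.7 kcal/mol. And for the remaining one, going from B3LYP-D3(BJ)/def2-SVP to ωB97X-D/def2-TZVP//B3LYP-D3(BJ)/def2-SVP, in electronic energy in the gas phase, raises the barrier, counted from the separated molecules, by 4.7 kcal/mol.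

Those are differences. I still want the barriers themselves, in that order. The starting value is a 5.3 kcal/mol barrier in electronic energy above the separated molecules at B3LYP-D3(BJ)/def2-SVP in the gas phase. With the dispersion term left out I find a 12.0 kcal/mol barrier in electronic energy above the separated molecules at B3LYP/def2-SVP//B3LYP-D3(BJ)/def2-SVP in the gas phase. The single point that comes next yields a 5.4 kcal/mol barrier in electronic energy above the separated molecules at M06-2X/6-31G(d)//B3LYP-D3(BJ)/def2-SVP in the gas phase. Its triple-zeta companion has an 8.6 kcal/mol barrier in electronic energy above the separated molecules at M06-2X/def2-TZVP//B3LYP-D3(BJ)/def2-SVP in the gas phase. Then comes an 8.0 kcal/mol barrier in electronic energy above the separated molecules at ωB97M-V/def2-TZVP//B3LYP-D3(BJ)/def2-SVP in the gas phase. The series of barriers closes with a 10.0 kcal/mol barrier in electronic energy above the separated molecules at ωB97X-D/def2-TZVP//B3LYP-D3(BJ)/def2-SVP in the gas phase.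

One question is left. What does the ring closure return, from separate molecules to product? The computed answer at the level of the geometries is a reaction energy in electronic energy between the separate, relaxed molecules of the two sides at B3LYP-D3(BJ)/def2-SVP in the gas phase that comes to -70.6 kcal/mol. The dispersion-free single point has a reaction energy in electronic energy between the separate, relaxed molecules of the two sides at B3LYP/def2-SVP//B3LYP-D3(BJ)/def2-SVP in the gas phase that comes to -63.1 kcal/mol. For the M06-2X pair I note a reaction energy in electronic energy between the separate, relaxed molecules of the two sides at M06-2X/6-31G(d)//B3LYP-D3(BJ)/def2-SVP in the gas phase that comes to -80.8 kcal/mol, and then a reaction energy in electronic energy between the separate, relaxed molecules of the two sides at M06-2X/def2-TZVP//B3LYP-D3(BJ)/def2-SVP in the gas phase that comes to -73.0 kcal/mol. The two remaining levels bring a reaction energy in electronic energy between the separate, relaxed molecules of the two sides at ωB97M-V/def2-TZVP//B3LYP-D3(BJ)/def2-SVP in the gas phase that comes to -76.4 kcal/mol, and a reaction energy in electronic energy between the separate, relaxed molecules of the two sides at ωB97X-D/def2-TZVP//B3LYP-D3(BJ)/def2-SVP in the gas phase that comes to -74.4 kcal/mol.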